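`C[C:1](C)=[N:3]C[CH:9]=[O:5]`

Look at the reactant, `C[C:1](C)=[N:3][CH2:7][CH:9]=O`, and read it from left to right with me. C1 is the imine carbon; it carries two methyl groups and is doubly bonded to N3. N3 is singly bonded to the methylene carbon C7, and C7 is bonded to the formyl carbon C9, which is doubly bonded to O5. So you have two double bonds in one short chain, with one methylene group between them.

Which ways can this chain go? Two are told today. In channel 2, `C[C:1](C)=[N:3][CH2:7][CH:9]=O>>C[C:1](C)([N:3]=[CH2:7])[CH:9]=O`, the formyl group changes its place. C7-C9 breaks, and C1-C9 forms. C7-N3 rises to a double bond, while C1-N3 drops to a single bond. The product `C=NC(C)(C)C=O` is an open chain, with the formyl group on a carbon that bears the two methyl groups and the nitrogen. In channel 1, `C[C:1](C)=[N:3]C[CH:9]=[O:5]>>C[C:1]1(C)[O:5][CH:9]2C[N:3]21`, the two double bonds add to each other. C9-N3 forms and C1-O5 forms. C9-O5 drops to a single bond, and C1-N3 drops to a single bond. In the product `CC1(C)OC2CN21` a ring of four atoms and a ring of three atoms share one edge.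

What would you say from the drawings alone? A forecaster who saw only the structures reasoned that the fused bicyclic product of channel 1 should lie high above the reactant, and that its barrier should lie higher again. It reasoned that nothing in the structure would stabilise that transition state. For channel 2 the forecaster pictured the formyl carbon bridging C7 and C1, and it thought that the carbonyl group could take up electron density and spread the charge. It expected the methyl groups on C1 to stabilise positive character developing there. The forecaster judged that the open-chain product should lie close in energy to the reactant. The forecaster expected that channel 2 would have the lower barrier.

Before any energy, a word on conventions: unless something else is named, an energy here is an electronic energy at B3LYP-D3/TZVP in the gas phase, and a barrier is counted from the reactant as the data set optimised it on its own. The energies are the RGD1 data set's own, at B3LYP-D3/TZVP; the set assigned each saddle point to its reaction with a trained classifier and reports no path followed from any of them at a DFT level; bond orders and charges are ours, at B3LYP-D3(BJ)/def2-SVP on the data set's geometries. On the two barriers, the blind forecast that channel 2 would have the lower barrier does not hold: the barrier in electronic energy at B3LYP-D3/TZVP in the gas phase (above the reactant as the data set optimised it on its own) on channel 1, 61.5 kcal/mol, is lower than that on channel 2, 69.2 kcal/mol. And the size of the gap? Here the blind forecast of 15.0 kcal/mol for the gap by which channel 2 would lie below the other, both barriers taken in electronic energy at B3LYP-D3/TZVP in the gas phase (above the reactant as the data set optimised it on its own), came out 22.7 kcal/mol too large.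

Now compare the products. In the calculation, the reaction energy in electronic energy at B3LYP-D3/TZVP in the gas phase (between the molecules of the two sides, each as the data set optimised it on its own) on channel 2, 5.3 kcal/mol, is lower than that on channel 1, 39.2 kcal/mol.

How far has each bond come at the saddle point? You need a measure: bond orders are Wiberg bond orders in the IAO basis, at B3LYP-D3(BJ)/def2-SVP on the data set's geometries. In both channels the reacting atoms form a ring of four atoms at the transition state. For the shift of the formyl group, C7-C9 stands at 61% of its change in bond order at the transition state of channel 2, and C1-C9 stands at 39% of its change in bond order. Set side by side, C7-C9 is further along than C1-C9 at the transition state of channel 2. For the ring closure, C9-N3 stands at 73% of its change in bond order at the transition state of channel 1, and C1-O5 stands at 42% of its change in bond order. Of this pair, C9-N3 is further along than C1-O5 at the transition state of channel 1.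

Where does each saddle point stand between its two sides? The bond orders say that the transition state is central in both channels. How evenly do the bonds change? The computed figures show that the synchronicity at the transition state of channel 1, 0.73, and that at the transition state of channel 2, 0.78, are about the same.

What can you say of the outcome? From the common reactant, the barrier in electronic energy at B3LYP-D3/TZVP in the gas phase (above the reactant as the data set optimised it on its own) of channel 2 lies 7.7 kcal/mol above that of channel 1. No winner is named among these channels: the data set holds further channels from this reactant that are not told here.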